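Groups on the reacting atoms first, straight off the drawing: `CS(=O)(=O)[C-:2]([N+:6](C)=[CH2:3])[C:8](C1OCCO1)=[O:1]>>CS(=O)(=O)[C:2]1=[C:8](C2OCCO2)[O:1][CH2:3][N:6]1C`. The step drawn here, read from left to right, is a ring closure of an acyl azomethine ylide to a 4-oxazoline. C2 is the carbanion centre, formally negative, and it carries three things: a methylsulfonyl group, N6 and the carbonyl carbon C8. N6 is formally positive, carries a methyl group and is double-bonded to C3, a methylene end. C8 is double-bonded to O1 and bears a dioxolane ring, attached through the ring carbon between that ring's two oxygens. Worth noting for myself: the reactant is an open chain of five atoms, O1, C8, C2, N6, C3, with both formal charges inside it, at C2 and N6, and with O1 and C3 as its two unbonded ends. Now the changes. C3-O1 forms, and it is the one new bond drawn in this step. C8-O1 drops to a single bond. N6-C3 drops to a single bond as well. C2-C8 rises to a double bond. The product, `C[N:6]1[CH2:3][O:1][C:8](C2OCCO2)=[C:2]1S(C)(=O)=O`, is a neutral five-membered ring with one oxygen and one nitrogen in it. Its new carbon-carbon double bond joins the carbon bearing the methylsulfonyl group to the carbon bearing the dioxolane ring, and C3 is now a ring methylene between N6 and O1. Electronic energies in the gas phase, barriers from the reactant at its lowest located minimum; both levels on geometries from B3LYP-D3(BJ)/def2-SVP. From B3LYP/def2-SVP to B3LYP-D3(BJ)/def2-SVP this step's barrier goes from 4.2 kcal/mol to 4.6 kcal/mol: by +0.4 kcal/mol. Eight of ten of the 55 steps of its class computed alike show a move between -0.8 kcal/mol and +0.4 kcal/mol, with a median of -0.1 kcal/mol: this step lies at the upper edge of that span. The class's median move is small, -0.1 kcal/mol, so it is the allowance that counts; the barrier at B3LYP-D3(BJ)/def2-SVP of a next step computed alike is estimated by its barrier at B3LYP/def2-SVP with the class's median added, give or take 0.7 kcal/mol: no fewer than eight of ten counted steps lay within the allowance. This step's own barriers, 4.2 kcal/mol at B3LYP/def2-SVP and 4.6 kcal/mol at B3LYP-D3(BJ)/def2-SVP, differ by 0.4 kcal/mol; with the median added the sum reads 4.1 kcal/mol and misses by 0.5 kcal/mol: within the allowance; on this step the median added makes the miss larger, not smaller. This step is one of the 55 steps counted.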